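Start with what is drawn, and ask nothing of it yet. The chloro member is `Cl[C:5]#[N+:6][O-:7].CC/[CH:2]=[N:8]/C>>CC[C@@H:2]1[O:7][N:6]=[C:5](Cl)[N:8]1C`, and the cyclopropyl member is `C1CC1[C:5]#[N+:6][O-:7].CC/[CH:2]=[N:8]/C>>CC[C@H:2]1[O:7][N:6]=[C:5](C2CC2)[N:8]1C`. The partner `CC/[CH:2]=[N:8]/C` is the same in both. Only the group on C5 differs: a chlorine atom in one member, a three-membered carbon ring in the other. That group does not sit at a distance from the reaction. C5 is itself a reacting atom, and it gains a new bond to N8. The other new bond, O7-C2, forms at the opposite end of the chain, with N6 between O7 and C5. The drawn product is a ring of five atoms, and the group stays on it at C5.

What has to be known? How high is the barrier in each member? Does the exchange show at C5-N8, the bond on the carbon that carries the group, or does it reach O7-C2 as well? Where does each member end?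

Energies need a convention: energies are given in electronic energy at ωB97M-V/def2-TZVP//B3LYP-D3(BJ)/def2-SVP in the gas phase and a barrier is counted from the separated molecules, unless something else is named. In the calculation, from the cyclopropyl member to the chloro member the barrier in electronic energy above the separated molecules at ωB97M-V/def2-TZVP//B3LYP-D3(BJ)/def2-SVP in the gas phase goes down by 3.0 kcal/mol, from 10.6 kcal/mol to 7.6 kcal/mol.

An energy says nothing about structure, and the saddle points must be examined on their own. Where on the path do they stand? The transition state is early in both members. For the atoms and bonds, the charges are IAO charges and the bond orders are of Wiberg's kind, in the IAO basis, at B3LYP-D3(BJ)/def2-SVP.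

Begin at the atom that carries the group. What charge does it hold? Here the charge on C5 at the transition state of the chloro member, -0.03 e, is more negative than that at the transition state of the cyclopropyl member, 0.08 e. What of N8, the atom approaching C5? Here the charge on N8 at the transition state of the chloro member, -0.22 e, is more positive than that at the transition state of the cyclopropyl member, -0.26 e. Do the members part at the forming bond C5-N8, or on the atoms of the other one? The two members are about the same in the share of its change in bond order that C5-N8 has made, the charge on O7 and the charge on C2, all at the transition state.

And the bond at the opposite end of the forming ring, O7-C2? In the optimised structures, the share of its change in bond order that O7-C2 has made at the transition state of the cyclopropyl member, 20%, is larger than that at the transition state of the chloro member, 13%.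

Where does the step end? On the computed path, the reaction energy in electronic energy between the separate, relaxed molecules of the two sides at ωB97M-V/def2-TZVP//B3LYP-D3(BJ)/def2-SVP in the gas phase for the cyclopropyl member, -47.3 kcal/mol, is higher than that for the chloro member, -56.8 kcal/mol.

One doubt remains: is the comparison of barriers tied to a single level of theory? In the calculation used for the geometries, the barrier in electronic energy above the separated molecules at B3LYP-D3(BJ)/def2-SVP in the gas phase for the chloro member, 3.7 kcal/mol, is lower than that for the cyclopropyl member, 7.1 kcal/mol.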